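`C[Si](C)(C)C[C:3](=O)[O:1]/[CH:2]=[CH:9]\[CH:4]=[N:7]\C>>C[Si](C)(C)C[C:3](=O)[N:7](C)/[CH:4]=[CH:9]\[CH:2]=[O:1]`

`C/[N:7]=[CH:4]/[CH:9]=[CH:2]\[O:1][C:3](=O)c1c(F)c(F)c(F)c(F)c1F>>C[N:7](/[CH:4]=[CH:9]\[CH:2]=[O:1])[C:3](=O)c1c(F)c(F)c(F)c(F)c1F`

As drawn, from left to right, either reaction is a 1,5-shift of an acyl group from oxygen to nitrogen.

The two structures differ in one group, the one on C3. In the (trimethylsilyl)methyl member this group is a methylene carbon bonded to a silicon atom that carries three methyl groups. In the pentafluorophenyl member it is a six-membered benzene ring, bonded to C3 through one ring carbon, with a fluorine atom on each of the five remaining ring carbons. Each reactant is an ester: C3 is a carbonyl carbon bonded to O1, and O1 carries an unsaturated chain. The chain runs from O1 through C2, C9 and C4 to N7, five atoms in all, with a double bond at C9-C2 and an imine double bond at N7-C4; N7 carries a methyl group. In both reactions N7-C3 forms and O1-C3 breaks, and the acyl group passes from O1 to N7. In the same step, C2-O1 rises to a double bond, C9-C2 drops to a single bond, C4-C9 rises to a double bond and N7-C4 drops to a single bond. The changed group therefore stands directly on C3, the atom that gains the bond to N7 and loses the bond to O1. Each product is an amide whose nitrogen N7 bears the methyl group, the acyl group and C4, and its chain ends in an aldehyde carbonyl at C2.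

Both members' barriers are counted from the reactant at its lowest located minimum; the geometries come from the gas phase for both media; all barriers here are electronic energies from one level, B3LYP-D3(BJ)/def2-SVP; gaps of 1.0 kcal/mol or less are left uncalled. In the gas phase the calculation gives 13.7 kcal/mol for the (trimethylsilyl)methyl member and 9.7 kcal/mol for the pentafluorophenyl member: the pentafluorophenyl member has the lower barrier, by 4.0 kcal/mol. In a conductor-like polarizable continuum model of acetonitrile, the (trimethylsilyl)methyl member has a barrier of 12.6 kcal/mol and the pentafluorophenyl member one of 7.1 kcal/mol: the two lie 5.5 kcal/mol apart, and the pentafluorophenyl member has the lower barrier. Going from the gas phase to the conductor-like model of acetonitrile, the barrier of the (trimethylsilyl)methyl member moves by -1.1 kcal/mol, that of the pentafluorophenyl member by -2.6 kcal/mol: the gap (the pentafluorophenyl member's barrier less the (trimethylsilyl)methyl member's) goes from -4.0 kcal/mol to -5.5 kcal/mol and so moves by 1.5 kcal/mol. For the 151 pairs counted in this class, which 137 reactions make up, a gap moves by 0.7 kcal/mol in the median where a barrier moves by 1.1 kcal/mol (sizes alone), and by 1.5 kcal/mol or less in eight pairs of ten; the order that is called in the gas phase, in 92 pairs, stands in the conductor-like model of acetonitrile in 83, is turned round in none and is too close to call in 9; this pair is one of those counted. Should a further pair of this class come up, the estimate of the gap in the conductor-like model of acetonitrile is the gap in the gas phase, to within 1.5 kcal/mol in eight cases of ten; a single barrier moves further, though by less than twice as much: 1.1 kcal/mol in the median against 0.7 kcal/mol; these numbers are on the change of medium alone, not on how true the continuum model is. Here the gap moves by 1.5 kcal/mol, which is within the allowance of 1.5 kcal/mol; the pair's order holds: the pentafluorophenyl member has the lower barrier in the gas phase and in the conductor-like model of acetonitrile.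

How often such an estimate holds was counted on some computed cases of the class; for further cases it may hold less often.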